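The forecaster thought at once of the diazo group and the alkyne on seeing `CC[C:6](C(=O)OC)=[N+:4]=[N-:1].C1COC([C:7]#[CH:5])O1>>CC[C@:6]1(C(=O)OC)[N:4]=[N:1][CH:5]=[C:7]1C1OCCO1`.

The step drawn here, read from left to right, is a 1,3-dipolar cycloaddition of a diazo compound to an alkyne.

Partner A is `CC[C:6](=[N+:4]=[N-:1])C(=O)OC`, which bears N1, N4 and C6, and partner B is `[CH:5]#[C:7]C1OCCO1`, which bears C5 and C7.

Reading the drawing is the easy part. C6 carries an ethyl group and a methyl ester, and C7 carries a five-membered acetal ring, while C5 is the open end of the alkyne. Two bonds form, C6-C7 and N1-C5, and these close a five-membered ring of C6, N4, N1, C5 and C7. C6-N4 drops to a single bond, and the triple bond between C7 and C5 ends as a double bond. C6 finishes with four groups on it and no hydrogen.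

The forecaster reasoned that the ester group on C6 would make the diazo compound a weaker attacker than a plain diazoalkane, and that this would push the barrier up. It judged the acetal a weak pull on the alkyne, and it expected the alkyne to behave as essentially unactivated. The forecaster concluded that the barrier should stay in the range of a diazo ester adding to a plain alkyne. The forecaster argued that the two new bonds would not differ strongly on electronic grounds. It reasoned that the ethyl group on C6 would hold C6-C7 out at a longer distance. C5 should be open to attack at the alkyne end, and the forecaster expected N1-C5 to be somewhat shorter than C6-C7. The forecaster pictured both bonds as partly made, and it concluded that the transition state would be central between reactants and product.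

Three questions matter to a synthetic chemist here: how high the pass is, which way charge moves, and how far the bonds have got at the top. Start with the height. Energies are given in electronic energy at B3LYP-D3(BJ)/def2-TZVP//B3LYP-D3(BJ)/def2-SVP in the gas phase and a barrier is counted from the complex of the two partners, unless something else is named. The path has a single stage. The calculation gives the step a 20.5 kcal/mol barrier in electronic energy above the complex of the two partners at B3LYP-D3(BJ)/def2-TZVP//B3LYP-D3(BJ)/def2-SVP in the gas phase. The blind forecast of 19.0 kcal/mol for the barrier in electronic energy above the complex of the two partners at B3LYP-D3(BJ)/def2-TZVP//B3LYP-D3(BJ)/def2-SVP in the gas phase turned out 1.5 kcal/mol too low, which counts as a hit. Past the top, the path ends at the closed ring, with a reaction energy that comes to -36.6 kcal/mol in electronic energy between the minima at the two ends of the path at B3LYP-D3(BJ)/def2-TZVP//B3LYP-D3(BJ)/def2-SVP in the gas phase.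

Which way does charge move between the partners? The frontier orbitals come in here. Partner A shows the HOMO of partner A at -6.4 eV at B3LYP-D3(BJ)/def2-SVP and the LUMO of partner A at -1.8 eV at B3LYP-D3(BJ)/def2-SVP. Partner B shows the HOMO of partner B at -7.3 eV at B3LYP-D3(BJ)/def2-SVP and the LUMO of partner B at 0.6 eV at B3LYP-D3(BJ)/def2-SVP. The gap from the HOMO of partner B to the LUMO of partner A at B3LYP-D3(BJ)/def2-SVP, 5.6 eV, is smaller than the gap from the HOMO of partner A to the LUMO of partner B at B3LYP-D3(BJ)/def2-SVP, 7.0 eV. The charges are IAO charges and the bond orders are of Wiberg's kind, in the IAO basis, at B3LYP-D3(BJ)/def2-SVP. In the computed structures, partner A has given up 0.08 e of charge at the transition state, and partner B has taken up 0.08 e of charge at the transition state. Atom by atom, the carbon of partner A has a charge of -0.11 e on C6 at the reactant end of the path, set beside a charge of -0.02 e on C6 at the transition state. Its end nitrogen has a charge of -0.10 e on N1 at the reactant end of the path, set beside a charge of -0.06 e on N1 at the transition state. The inner alkyne carbon of partner B has a charge of -0.06 e on C7 at the reactant end of the path, set beside a charge of -0.10 e on C7 at the transition state. The end carbon has a charge of -0.21 e on C5 at the reactant end of the path, set beside a charge of -0.23 e on C5 at the transition state.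

Now the geometry of the two new bonds. In the finished ring, the path closes with a C6-C7 distance of 1.51 Å at the product end of the path and an N1-C5 distance of 1.43 Å. At the top of the pass, the calculation has a C6-C7 distance of 2.27 Å at the transition state. The forecast of 2.32 Å for C6-C7 turned out 0.05 Å too long, which counts as a hit. The other new bond comes in with an N1-C5 distance of 2.20 Å. The forecast of 2.26 Å for N1-C5 turned out 0.06 Å too long, which counts as a hit.

How far have the bonds got? The bond order of C6-C7 at the transition state, 0.28, and that of N1-C5, 0.31, are about the same. Among the old multiple bonds the calculation shows a C6-N4 bond order of 1.23 at the transition state, a C7-C5 bond order of 2.52 and an N4-N1 bond order of 2.29. Counted as progress, C6-C7 stands at 29% of its change in bond order, and N1-C5 stands at 28% of its change in bond order. At the transition state, C6-C7 and N1-C5 are about equally far along, with a synchronicity of 0.98 at the transition state. The two forming bonds have made 28% of their change in bond order on average at the transition state. The blind forecast that the transition state would be central does not hold: the transition state is early. On the same geometries the more reliable ωB97M-V/def2-TZVP gives this step a reaction energy of -45.8 kcal/mol.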